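Start with the groups as drawn. In `C[N-:5][N+:8]#[C:3]C(F)(F)F` three heavy atoms make up the reacting chain. N5 at one end carries a methyl group and the formal negative charge. N8 in the middle carries the formal positive charge. C3 at the other end is triple-bonded to N8 and carries a trifluoromethyl group. The partner is `CCC[CH:9]=[CH2:1]`, where a double bond joins C9, which carries a propyl group, to C1, a plain methylene end with no group on it.

The two ends of the chain have to bond to the two ends of the double bond, and there are two ways to pair them. On the substituted carbon at nitrogen path, C3-C1 forms and N5-C9 forms: `C[N-:5][N+:8]#[C:3]C(F)(F)F.CCC[CH:9]=[CH2:1]>>CCC[C@H:9]1[N:5](C)[N:8]=[C:3](C(F)(F)F)[CH2:1]1`. The propyl-bearing carbon ends up next to the nitrogen with the methyl group, and the methylene carbon ends up next to the carbon with the trifluoromethyl group. On the substituted carbon at carbon path the pairing is swapped, and C3-C9 forms and N5-C1 forms: `C[N-:5][N+:8]#[C:3]C(F)(F)F.CCC[CH:9]=[CH2:1]>>CCC[C@@H:9]1[C:3](C(F)(F)F)=[N:8][N:5](C)[CH2:1]1`. Here the propyl-bearing carbon sits next to the carbon with the trifluoromethyl group, and the methylene carbon sits next to the nitrogen with the methyl group.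

Each product has a ring of five atoms, made of N5, N8, C3, C1 and C9. On both paths C1-C9 drops to a single bond. C3-N8, drawn as a triple bond in the starting structure, is drawn as a double bond in each product.

That leaves three questions for a chemist choosing between the two drawings. How far have the new bonds come at each transition state? How high is each barrier, and do the two barriers separate the paths? What does each product give back?

By bond order is meant the Wiberg bond order in the IAO basis, at B3LYP-D3(BJ)/def2-SVP. Take the substituted carbon at nitrogen path, where the reacting atoms form a ring of five atoms at the transition state. There C3-C1 has covered 23% of the way to its product bond order at the transition state of the substituted carbon at nitrogen path, while N5-C9 has covered 17% of the way to its product bond order. Now take the substituted carbon at carbon path, again with a ring of five atoms at the transition state. Here C3-C9 has covered 23% of the way to its product bond order at the transition state of the substituted carbon at carbon path, while N5-C1 has covered 19% of the way to its product bond order. Placed on the whole reaction coordinate, the transition state is early in both paths. Set side by side, the two paths are about the same in the mean share of their change in bond order that the two forming bonds have made and the synchronicity, all at the transition state. What differs between the two structures is the pairing: C3 meets the methylene end on one path and the propyl-bearing carbon on the other, and N5 takes whichever carbon remains.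

The height of each barrier comes next. Barriers are counted from the separated molecules; unless something else is named they are given in electronic energy, in the gas phase, at ωB97M-V/def2-TZVP//B3LYP-D3(BJ)/def2-SVP. Each path has its barrier here: the barrier in electronic energy above the separated molecules at ωB97M-V/def2-TZVP//B3LYP-D3(BJ)/def2-SVP in the gas phase on the substituted carbon at nitrogen path, 6.2 kcal/mol, and that on the substituted carbon at carbon path, 7.0 kcal/mol, are about the same. How wide is the gap between them? The barrier in electronic energy above the separated molecules at ωB97M-V/def2-TZVP//B3LYP-D3(BJ)/def2-SVP in the gas phase of the substituted carbon at carbon path and that of the substituted carbon at nitrogen path lie 0.8 kcal/mol apart, which counts as about the same. Does that gap name one path? The substituted carbon at nitrogen path and the substituted carbon at carbon path lie too close to name a winner.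

Now the far side of the step, the two ring products `CCC[C@@H]1CC(C(F)(F)F)=NN1C` and `CCC[C@H]1CN(C)N=C1C(F)(F)F`. The reaction energy in electronic energy between the separate, relaxed molecules of the two sides at ωB97M-V/def2-TZVP//B3LYP-D3(BJ)/def2-SVP in the gas phase on the substituted carbon at nitrogen path, -76.2 kcal/mol, is lower than that on the substituted carbon at carbon path, -74.9 kcal/mol.

A final look at the two transition states, with the energies taken at the level of their geometries: the barrier in electronic energy above the separated molecules at B3LYP-D3(BJ)/def2-SVP in the gas phase on the substituted carbon at nitrogen path, 1.5 kcal/mol, and that on the substituted carbon at carbon path, 2.2 kcal/mol, are about the same.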